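`C[n:9]1[n:4][n:7][c:3](-c2ccc(Oc3ccccc3)o2)[n:6]1`

A methyl group on N9 and a furan ring on C3 are the groups at the reacting atoms of this step: `C[n:9]1[n:4][n:7][c:3](-c2ccc(Oc3ccccc3)o2)[n:6]1>>C[N-:9][N+:6]#[C:3]c1ccc(Oc2ccccc2)o1.[N:4]#[N:7]`. As drawn, from left to right, this step is a loss of dinitrogen from a 2-substituted tetrazole to a nitrile imine.

What is the molecule on the left? It is `C[n:9]1[n:4][n:7][c:3](-c2ccc(Oc3ccccc3)o2)[n:6]1`, with a ring of five atoms, four nitrogens and one carbon, running N9, N4, N7, C3, N6. The furan ring is joined to C3 through a ring carbon next to the furan oxygen. The carbon on the other side of that oxygen carries a phenoxy group, an oxygen bridge to a phenyl ring.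

What stands on the right? There are two molecules, the open chain `C[N-:9][N+:6]#[C:3]c1ccc(Oc2ccccc2)o1` and dinitrogen, `[N:4]#[N:7]`. In the open chain, C3 is triply bonded to N6, and N6 is singly bonded to N9. N6 carries a positive formal charge and N9 a negative one. In dinitrogen, N4 and N7 are joined by a triple bond.

Which bonds are gone? C3-N7 breaks and N9-N4 breaks, and the ring opens.

Which bonds are new? No new pair of atoms is joined, as every bond between labelled atoms on the right links two atoms that are already neighbours in the ring. C3-N6 rises to a triple bond, and N4-N7 rises to a triple bond.

What do the two cuts separate? C3-N7 and N9-N4 are the ring bonds on either side of the N4-N7 pair, so that pair comes away as dinitrogen, and the other three ring atoms make up the chain N9, N6, C3.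

Geometries, harmonic frequencies and energies are all computed at B3LYP-D3(BJ)/def2-SVP in the gas phase; throughout this class one molecule becomes two; each reaction energy is the difference between the separate, relaxed molecules of the two sides: what the product side has, less what the reactant side has. The electronic reaction energy of this step, 23.7 kcal/mol, becomes 18.4 kcal/mol with zero-point energy: the correction amounts to -5.3 kcal/mol. Every vibration keeps some energy even at absolute zero, its zero-point energy; where one molecule splits, some of its vibrations turn into translation and rotation of the two parts, which takes from the product side's zero-point energy. Taking every class together, over 8,144 computed steps in which one molecule becomes two, none larger than 24 non-hydrogen atoms, the correction has a median of -3.8 kcal/mol, and four in five lie between -5.0 kcal/mol and -2.4 kcal/mol; for any such step of a class not counted here: take 3.8 kcal/mol off its electronic reaction energy; margin 1.4 kcal/mol. The 274 steps counted for this class have their median correction at -5.2 kcal/mol, and four in five of the corrections lie between -5.4 kcal/mol and -4.8 kcal/mol; this step lies inside that range. The class's rule gives a further step's reaction energy with zero-point energy as its electronic reaction energy less 5.2 kcal/mol, give or take 0.4 kcal/mol, as far as that range reaches from the median; it is the correction's spread that the margin measures: how accurate the reaction energy is at this level is another matter. Here the rule by the count of molecules yields 19.9 kcal/mol and the calculation 18.4 kcal/mol: a gap of 1.5 kcal/mol, outside that rule's margin of 1.4 kcal/mol. By the class's rule the estimate is 23.7 kcal/mol less 5.2 kcal/mol, or 18.5 kcal/mol: a gap of 0.1 kcal/mol to the computed 18.4 kcal/mol, inside that rule's margin of 0.4 kcal/mol; on this step the class's rule is the closer of the two.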